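Which bonds change in `CCC(=O)[C:9]#[C:5][CH2:3][O:4][CH:6]=[CH2:1]>>CCC(=O)[C:9]([CH2:1][CH:6]=[O:4])=[C:5]=[CH2:3]`, and how high is the barrier of this step?

The ring of atoms in which the bonds change has six members at the saddle point: C1, C6, O4, C3, C5 and C9. In the reactant `[CH2:1]=[CH:6][O:4][CH2:3][C:5]#[C:9]C(=O)CC` these six atoms form an open chain. C1 is the terminal methylene of the vinyl group, and C6 is its inner carbon, which bears O4. O4 is the ether oxygen and links C6 to the methylene carbon C3. C3 is bound to C5, and C5 and C9 are the two carbons of the triple bond. C9 also carries the propanoyl group, a ketone whose carbonyl lies outside the chain.

C1 and C9 are the two ends of the chain, and C1-C9 is the new bond that joins them. The bond that breaks, O4-C3, lies in the middle of the chain. One bond thus forms and one breaks, and the four other bonds along the chain change their order. C6-O4 rises to a double bond, and C1-C6 drops to a single bond, so C6 becomes an aldehyde carbon and C1 a methylene between it and C9. C3-C5 rises to a double bond and C5-C9 drops from triple to double, so C3, C5 and C9 form an allene with C5 at its centre and C3 as its terminal methylene. The propanoyl group stands unchanged on C9 in the product, `C=C=C(CC=O)C(=O)CC`.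

Each number in a solvent rests on single points at the gas-phase geometries, in electronic energy at B3LYP-D3(BJ)/def2-SVP, and is set against the gas phase; the barrier is counted from the minimum at the reactant end of the path; up to 0.5 kcal/mol counts as about the same. The calculation finds for this step a barrier of 22.9 kcal/mol in the gas phase. In the conductor-like model acetonitrile raises the barrier by 0.9 kcal/mol and toluene raises it by 0.4 kcal/mol: the second counts as about the same as in the gas phase. In SMD acetonitrile raises the barrier by 0.4 kcal/mol and toluene leaves it unchanged to the tenth of a kcal/mol: both count as about the same as in the gas phase. C9 is the carbon that takes on the new bond and keeps the propanoyl group. The conductor-like model and SMD lie within 0.5 kcal/mol of each other in the barrier, for each solvent. O4 is the one oxygen among the six reacting atoms. Charges are IAO charges. The labelled atoms are, as drawn, C1, C6, O4, C3, C5 and C9, and at them C1-C9 forms, O4-C3 breaks, C6-O4 and C3-C5 rise to double bonds, C1-C6 drops to a single bond and C5-C9 drops from triple to double. The labelled atoms bear 0.14 e more charge, whatever its sign, at the transition state than at the reactant end of the path. Of every 100 steps computed alike whose labelled atoms bear over 0.10 e more charge, signs aside, at the transition state, acetonitrile in the conductor-like model lowers the barrier in 64, leaves it about the same in 20 and raises it in 16: this step is one of the 16 with the higher barrier; in SMD acetonitrile leaves this step's barrier about the same.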